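What could the forecaster see? Only drawings: the reactant `N[CH2:1][NH:2][CH2:6][O:5]O`, the products `[NH:2]=[CH2:6]` and `N[CH2:1][O:5]O`, the list of bonds that change, and the method. It saw no energy and no geometry. I take the same view to begin with.

I read the drawings. C1 is bonded to N2. N2 is bonded to C6. C6 is bonded to O5. In the products C1 sits on O5. So C1-O5 forms, C1-N2 breaks, C6-O5 breaks, and C6-N2 rises to a double bond. The four reacting atoms close a ring of four at the saddle point. That much is plain reading.

Now the forecaster's reasoning on the barrier. It reasoned that a four-membered cyclic arrangement is geometrically and electronically awkward. The migrating carbon would have to hold on to both nitrogen and oxygen while the imine is only partly built. That should push the barrier up. Against this the forecaster argued that the amino group on C1 would steady positive charge growing on that carbon. It thought that the lone pair on N2 would help push O5 off C6. It held that the bond from the peroxide oxygen to C6 would be easy to stretch. The forecaster concluded that these helpers should bring the barrier down from that of an all-carbon shift.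

On geometry the forecaster expected both breaking bonds to be clearly stretched. It guessed that C1-N2 would be stretched a little beyond C6-O5. The forecaster judged that bond making and bond breaking would stand at similar stages, so it expected a central transition state.

I commit to that picture and open the calculation. Geometry comes up next. The saddle point shows C1-O5 at 2.33 Å and C1-N2 at 2.54 Å and C6-O5 at 1.59 Å at the transition state. For bond orders I need a definition: by bond order is meant the Wiberg bond order in the IAO basis, by charge the IAO charge, at B3LYP-D3(BJ)/def2-SVP on the data set's geometries. With that, the ring carries a C1-N2 bond order of 0.24 at the transition state and a C6-O5 bond order of 0.67. The new contact has a C1-O5 bond order of 0.18, and the growing imine has a C6-N2 bond order of 1.33. On how far each bond stands: C1-N2 has made 76% of its change in bond order, and C6-O5 has made 27% of its change in bond order. For the forming bond, C1-O5 has made 20% of its change in bond order. So bond breaking, chiefly at C1-N2, runs ahead of bond making, whereas the forecaster had guessed similar stages. As an overall figure, on average the three forming and breaking bonds stand at 41% of their change in bond order.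

Now I need energies, and a convention for them: energies are given in electronic energy at B3LYP-D3/TZVP in the gas phase, unless something else is named, and a barrier is counted from the reactant as the data set optimised it on its own. The energies are the RGD1 data set's own, at B3LYP-D3/TZVP; the set assigned the saddle point to this reaction with a trained classifier and reports no path followed from it at a DFT level; bond orders and charges are ours, at B3LYP-D3(BJ)/def2-SVP on the data set's geometries. The calculation gives a barrier of 66.6 kcal/mol in electronic energy at B3LYP-D3/TZVP in the gas phase (above the reactant as the data set optimised it on its own). For the balance of the two sides it gives a reaction energy of 23.0 kcal/mol in electronic energy at B3LYP-D3/TZVP in the gas phase (between the molecules of the two sides, each as the data set optimised it on its own). For the way back it gives a reverse barrier of 43.6 kcal/mol in electronic energy at B3LYP-D3/TZVP in the gas phase (above the separate products, each as the data set optimised it on its own).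

I go through the guesses one at a time. On the height: the blind forecast of 42.0 kcal/mol for the barrier in electronic energy at B3LYP-D3/TZVP in the gas phase (above the reactant as the data set optimised it on its own) came out 24.6 kcal/mol too low. On the nitrogen side of the ring: the blind forecast of 2.00 Å for C1-N2 at the transition state came out 0.54 Å too short. On the oxygen side: the forecast of 1.90 Å for C6-O5 came out 0.31 Å too long. On where the saddle point stands between the two sides: the blind forecast that the transition state would be central holds: this is a central transition state.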